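`C=C/[CH:3]=[CH:5]\[CH:6]=[CH:9]/[CH2:2]C(N)=O`

Two bonds to hydrogen are at stake: H2-C3 forms and H2-C2 breaks. The hydrogen H2 leaves C2, the methylene carbon next to the amide group, and lands on C3 at the far end of the diene chain, taking `C=C/[CH:3]=[CH:5]\[CH:6]=[CH:9]/[CH2:2]C(N)=O` to `C=C[CH2:3]/[CH:5]=[CH:6]\[CH:9]=[CH:2]\C(N)=O`. In the same step C2-C9 rises to a double bond and C6-C5 rises to a double bond, while C9-C6 drops to a single bond and C5-C3 drops to a single bond. In the transition state the amide carbonyl group is s-cis to the forming C2-C9 double bond.

How high is the barrier for this hydrogen move? And when a chemist quotes one number for it, what kind of energy is that number, and where does the count begin?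

To have a plain reference, energies are given in electronic energy at ωB97M-V/def2-TZVP//B3LYP-D3(BJ)/def2-SVP in the gas phase, unless something else is named, and a barrier is counted from the reactant at its lowest located minimum. The hydrogen move faces a 40.3 kcal/mol barrier in electronic energy above the reactant at its lowest located minimum at ωB97M-V/def2-TZVP//B3LYP-D3(BJ)/def2-SVP in the gas phase.

The next kind on the way brings in the zero-point energy, and the calculation places a 36.9 kcal/mol barrier in electronic energy with zero-point energy above the reactant at its lowest located minimum at ωB97M-V/def2-TZVP//B3LYP-D3(BJ)/def2-SVP in the gas phase on this saddle point. Going from electronic energy to electronic energy with zero-point energy at B3LYP-D3(BJ)/def2-SVP in the gas phase lowers the barrier, counted from the reactant at its lowest located minimum, by 3.5 kcal/mol.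

Then comes enthalpy. The enthalpy of activation is the heat that has to go in to carry the molecule from its starting minimum to the saddle point at constant pressure. Here the molecule meets a 36.3 kcal/mol barrier in enthalpy above the reactant at its lowest located minimum at ωB97M-V/def2-TZVP//B3LYP-D3(BJ)/def2-SVP in the gas phase. Going from electronic energy to enthalpy at B3LYP-D3(BJ)/def2-SVP in the gas phase lowers the barrier, counted from the reactant at its lowest located minimum, by 4.0 kcal/mol.

Free energy comes next, with a 38.5 kcal/mol barrier in free energy (harmonic, 1 atm) above the reactant at its lowest located minimum at ωB97M-V/def2-TZVP//B3LYP-D3(BJ)/def2-SVP in the gas phase. Going from electronic energy to free energy (harmonic, 1 atm) at B3LYP-D3(BJ)/def2-SVP in the gas phase lowers the barrier, counted from the reactant at its lowest located minimum, by 1.8 kcal/mol. Treating the low modes after Grimme gives a 37.7 kcal/mol barrier in free energy (low modes after Grimme, 1 atm) above the reactant at its lowest located minimum at ωB97M-V/def2-TZVP//B3LYP-D3(BJ)/def2-SVP in the gas phase. Going from electronic energy to free energy (low modes after Grimme, 1 atm) at B3LYP-D3(BJ)/def2-SVP in the gas phase lowers the barrier, counted from the reactant at its lowest located minimum, by 2.7 kcal/mol.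

The standard state is the last choice of this kind. With the other standard state the two free energies stand at a 38.5 kcal/mol barrier in free energy (harmonic, 1 M) above the reactant at its lowest located minimum at ωB97M-V/def2-TZVP//B3LYP-D3(BJ)/def2-SVP in the gas phase and a 37.7 kcal/mol barrier in free energy (low modes after Grimme, 1 M) above the reactant at its lowest located minimum at ωB97M-V/def2-TZVP//B3LYP-D3(BJ)/def2-SVP in the gas phase.

That leaves the starting point. All the figures so far begin at the reactant in its lowest minimum. Traced back from the saddle point, the path of this step ends at a minimum of its own, and from there the climb comes to a 34.2 kcal/mol barrier in electronic energy above the minimum at the reactant end of the path at ωB97M-V/def2-TZVP//B3LYP-D3(BJ)/def2-SVP in the gas phase.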